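The forecaster could see the drawn structures, the list of changing bonds, the level and the medium; it could see no energy, no length and no bond order from the calculation. The open-chain reactant is `N/[CH:8]=[CH:1]/[C:4](N)=[CH:2]\O`, a chain of four carbon atoms, C8, C1, C4 and C2, drawn with alternating double and single bonds. C8 carries an amino group, C4 a second amino group, and C2 a hydroxyl group. The product is `N[CH:8]1[CH:2](O)[C:4](N)=[CH:1]1`, a ring of four carbon atoms. Only one bond forms, C2-C8, and no bond breaks. C4-C2 drops to a single bond, C4-C1 rises to a double bond, and C1-C8 drops to a single bond. At the saddle point the reacting atoms make up a ring of four atoms.

From these structures the forecaster reasoned that the three heteroatom groups feed electron density into the open chain. It reasoned that the amino group on C8 and the hydroxyl group on C2 would give up this conjugation once their carbon atoms become saturated ring members. The closure was therefore expected to cost energy overall, and the forecaster inferred that the transition state should lie close to the ring in character. For the barrier the forecaster assumed the unsubstituted ring closure as a frame and expected a penalty on top for the conjugation given up. The amino group on C4 was thought to compensate in part by stabilising the developing double bond. For the new bond the forecaster pictured the two chain ends as already drawn together at the saddle point, with a distance that should lie nearer to the final single bond than to the open separation.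

The geometry comes first. The optimised saddle point has C2-C8 at 2.21 Å at the transition state, against C2-C8 at 1.59 Å at the product end of the path. On this distance, the blind forecast of 2.15 Å for C2-C8 at the transition state was 0.06 Å too short, which counts as a hit.

The next question is how far the four bonds have changed at that point, and here by bond order is meant the Wiberg bond order in the IAO basis, by charge the IAO charge, at B3LYP-D3(BJ)/def2-SVP. The new bond shows a bond order of 0.46 for C2-C8 at the transition state. Around the ring the calculation finds a bond order of 1.24 for C4-C2, a bond order of 1.46 for C4-C1 and a bond order of 1.27 for C1-C8. C2-C8 has covered 46% of the way to its product bond order, and the path runs in one stage. The two carbon atoms that join can also be followed by their charges: C2 with a charge of 0.03 e at the reactant end of the path and C8 with a charge of -0.04 e become C2 with a charge of -0.02 e at the transition state and C8 with a charge of -0.02 e. As to the place of the saddle point along the path, the blind forecast that the transition state would be late does not hold: this is a central transition state.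

The energies remain, and for them what follows is electronic energy at ωB97M-V/def2-TZVP on geometries from B3LYP-D3(BJ)/def2-SVP in the gas phase wherever nothing else is named, with each barrier counted from the minimum at the reactant end of the path. Ring and open chain are separated by a reaction energy of 1.2 kcal/mol in electronic energy between the minima at the two ends of the path at ωB97M-V/def2-TZVP//B3LYP-D3(BJ)/def2-SVP in the gas phase. The climb to the saddle point comes out as a 37.0 kcal/mol barrier in electronic energy above the minimum at the reactant end of the path at ωB97M-V/def2-TZVP//B3LYP-D3(BJ)/def2-SVP in the gas phase. The blind forecast of 42.0 kcal/mol for the barrier in electronic energy above the minimum at the reactant end of the path at ωB97M-V/def2-TZVP//B3LYP-D3(BJ)/def2-SVP in the gas phase was 5.0 kcal/mol too high.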